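`c1[c:4]([C@@H:5]2[CH2:8][CH2:7][N:2](Cc3cnccc3)[C@@H:9]([c:1]3ccccc3)[C@H:6]2[C:3](=O)C)c(CC)ccc1`

Every bond and every stereocentre stays the same on both sides of this step, and the ring keeps its phenyl on C9, its acetyl on C6, its ortho-ethylphenyl on C5 and its pyridylmethyl on N2.

`c1[c:4]([C@@H:5]2[CH2:8][CH2:7][N:2](Cc3cnccc3)[C@@H:9]([c:1]3ccccc3)[C@H:6]2[C:3](=O)C)c(CC)ccc1`

The atoms that travel are those of the ring itself, the chain C8-C7-N2-C9-C6-C5. The motion is a piperidine ring moving out of its chair. The chair is the one in which C1 on C9 is axial, C3 on C6 is equatorial and C4 on C5 is equatorial. A chair with an axial group need not be the lower of the ring's two chairs. A neural network potential named OrbMol v2 provided energies and structures.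

The forecaster started from the familiar cost of taking a nitrogen ring out of its chair, and reasoned that the easy inversion at nitrogen, which let the pyridylmethyl group adjust, took a little off both the barrier and the end energy. The forecaster saw the axial phenyl on C9 as the main strain in the starting chair, pressing on the axial hydrogens at C5 and C7, and judged that twisting would swing it outward and relieve that contact. Against this stood the acetyl on C6, held between the aryl-bearing carbons C5 and C9, and the bulky equatorial aryl on C5 with its ortho ethyl group, both of which were thought to favour the staggered arrangement of the chair. Twisting about C5-C6 and C6-C9 was expected to compress these neighbours and to cost extra through eclipsing near the transition state, cancelling part of the relief. The forecaster also allowed that attractive contacts between the phenyl and the pyridylmethyl group in the starting geometry might be partly lost. On balance, the forecast was a barrier a little under the parent value and a twist-boat clearly above the chair, though by less than in the parent ring.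

The two minima are a chair and a boat-like form. A turn about C9-C1 comes with the motion. C1 belongs to the phenyl on C9, the group the forecast singled out. In the chair the ring's puckering amplitude is 0.54 Å, at the top of the barrier 0.54 Å, in the boat-like form 0.74 Å. N2 carries the pyridylmethyl arm. The angle sum at N2 moves from about 350° through 350° at the top of the barrier to about 340°. The scale is gas-phase electronic energy, from the starting minimum, save where noted. The ring makes a climb of 7.8 kcal/mol in electronic energy to the saddle point. The path began from a single initial conformer. For the barrier in electronic energy the forecast came to 8.8 kcal/mol, 1.0 kcal/mol too high. The step also carries a free energy barrier of 7.6 kcal/mol at 298 K (Grimme's treatment of low modes). The potential mimics ωB97M-V in def2-TZVPD. The second minimum sits 2.3 kcal/mol above the first in electronic energy. For the end minus the start in electronic energy the guess was 3.8 kcal/mol, 1.5 kcal/mol too high. In free energy at 298 K, end minus start is 1.6 kcal/mol. The boat-like form faces a barrier of 5.5 kcal/mol in electronic energy for the way back. The step ends before the opposite chair, which was not calculated.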